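`C[C@@H:4]1[CH2:7][C:8](c2c(F)c(F)c(F)c(F)c2F)=[N:5]1>>C/[CH:4]=[N:5]/[C:8](c1c(F)c(F)c(F)c(F)c1F)=[CH2:7]`

`CC(=O)[C:8]1=[N:5][C@@H:4](C)[CH2:7]1>>CC(=O)[C:8](/[N:5]=[CH:4]/C)=[CH2:7]`

As drawn, from left to right, either reaction is a four-electron ring opening of a 1-azetine.

A single group differs between the two structures: C8 bears a pentafluorophenyl ring in the pentafluorophenyl member and an acetyl group in the acetyl member. All other atoms of the two reactants are the same. Each reactant has a four-membered ring of C4, C7, C8 and N5, with a double bond between C8 and N5. C4 is a stereocentre carrying a methyl group and one hydrogen, and C7 is a methylene carbon. In the pentafluorophenyl ring, a fluorine atom stands on each of the five ring carbons that are not joined to C8. In the acetyl group, the carbonyl carbon is joined to C8 and carries a methyl group. In both reactions C7-C4 breaks and no bond forms, which opens the ring. C7-C8 rises to a double bond, N5-C4 rises to a double bond, and C8-N5 drops to a single bond. The changed group thus stands on an atom that gains and loses no neighbour: C8 is an end of C7-C8 and of C8-N5, and it is directly bonded to C7, one end of the breaking bond. Each product is an open chain running C4, N5, C8, C7. C4 keeps its methyl group and hydrogen, C8 keeps the varied group, and C7 is a terminal methylene carbon.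

A gap is called only where it is larger than 1.0 kcal/mol; a barrier means, for both members, the height above the reactant at its lowest located minimum; both kinds of energy are computed on one set of geometries, optimised at B3LYP-D3(BJ)/def2-SVP, with the harmonic frequencies from there; the barriers are given at B3LYP-D3(BJ)/def2-SVP, in the gas phase, all of them; 298.15 K and 1 atm, ideal gas, are the conditions of the free energies.

In electronic energy one finds a barrier of 32.6 kcal/mol for the pentafluorophenyl member and of 31.1 kcal/mol for the acetyl member; the acetyl member's is the lower by 1.5 kcal/mol.

The pentafluorophenyl member comes to a barrier of 30.2 kcal/mol in free energy, the acetyl member to one of 29.1 kcal/mol: the acetyl member has the lower barrier, by 1.1 kcal/mol.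

From electronic energy to free energy the pentafluorophenyl member's barrier moves by -2.4 kcal/mol and the acetyl member's by -2.0 kcal/mol; taken as the acetyl member's barrier less the pentafluorophenyl member's, the gap is -1.5 kcal/mol in electronic energy and -1.1 kcal/mol in free energy, a move of 0.4 kcal/mol.

With 399 pairs of 336 reactions of this class counted, barriers move by 1.6 kcal/mol in the median, gaps by 0.3 kcal/mol, each taken without its sign; in eight of ten pairs the gap moves by 0.7 kcal/mol at most; counted over the 266 pairs whose gap is called in electronic energy: the same order in free energy in 251, the other order in none, too close to call in 15; this pair is one of those counted.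

Turning to a further pair of the class, carry the gap over from electronic energy to free energy unchanged and allow 0.7 kcal/mol, which covers eight cases of ten; a barrier by itself moves by 1.6 kcal/mol in the median, at least twice as far as a gap (0.3 kcal/mol); these numbers leave aside how near the harmonic treatment comes to the truth.

With 0.4 kcal/mol, the move of this pair's gap lies within the allowance of 0.7 kcal/mol; the pair's order holds: the acetyl member has the lower barrier in electronic energy and in free energy.

How often such an estimate holds was counted on some computed cases of the class; for further cases it may hold less often.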